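In `C=[C:8]=[O:6].C[C:7](=O)[NH2:9]>>C=[C:8]([O:6][C:7](C)=O)[NH2:9]`, two bonds have to be made, N9-C8 and C7-O6, and one has to be broken, C7-N9. Steps of two public data sets, computed anew, with the same pattern of forming, breaking and order-changing bonds between the same elements make up its class.

What are the two molecules? One is ketene, `C=[C:8]=[O:6]`: a chain of three heavy atoms, a methylene carbon, then C8, then O6, with a double bond on each side of C8. C8 carries no hydrogen and no substituent; its only neighbours are the methylene carbon and O6. The other is acetamide, `C[C:7](=O)[NH2:9]`. Its C7 carries a methyl group, a carbonyl oxygen and the amino nitrogen N9, and N9 carries two hydrogens.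

Which atom binds to which? N9 is taken from C7 and bound to C8, the central carbon of ketene. O6, the ketene oxygen, is bound to C7. C8-O6 remains a bond and drops to a single bond. The double bond from C8 to the methylene carbon and the double bond from C7 to its carbonyl oxygen are drawn the same on both sides. Both hydrogens stay on N9, and the methyl group stays on C7.

How many atoms take part? Four: N9, C8, O6 and C7. At the saddle point these reacting atoms form a ring of four atoms, and the order around that ring is C7, N9, C8, O6.

What is new in the product, `C=[C:8]([O:6][C:7](C)=O)[NH2:9]`? O6 now joins C8 to C7 as an ester oxygen, and C8 bears the amino group beside its double bond to the methylene carbon.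

Counted from the separated molecules: electronic energies, gas phase, geometries from B3LYP-D3(BJ)/def2-SVP throughout. This step's barrier reads 29.3 kcal/mol at M06-2X/def2-TZVP and 28.5 kcal/mol at ωB97M-V/def2-TZVP, a move by -0.8 kcal/mol. Over 121 steps of the class, computed alike, that change has a median of -1.0 kcal/mol; its middle eight tenths run from -2.4 kcal/mol to -0.1 kcal/mol: this step lies inside that span. For a next step of this class computed alike: add the class's median to the barrier at M06-2X/def2-TZVP and allow for 1.4 kcal/mol: in eight of ten or more of these steps the sum lay that near the barrier at ωB97M-V/def2-TZVP. For this step too the sum came within the allowance: 28.3 kcal/mol, 0.2 kcal/mol from its barrier at ωB97M-V/def2-TZVP; taken as it is, the barrier at M06-2X/def2-TZVP misses that at ωB97M-V/def2-TZVP by 0.8 kcal/mol; this step is itself among the 121 steps counted.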